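At the reactant end of the path stand two molecules, each with its bonds as drawn: `CC(=O)/[C:4](C)=[S+:3]/[O-:5].FC(F)(F)[C:7]#[C:9]C(F)(F)F>>CC(=O)[C@@:4]1(C)[S:3][O:5][C:9](C(F)(F)F)=[C:7]1C(F)(F)F`. The step drawn here, read from left to right, is a 1,3-dipolar cycloaddition of a sulfine (a thiocarbonyl oxide) to an alkyne. This sulfine has two forms, and this step starts from the one with the larger group on carbon across from the oxygen; its barrier and reaction energy count from that form alone.

Take the sulfine group by group. C4 carries a methyl group and an acetyl group, and it is double-bonded to S3. S3 carries the formal plus charge and is bonded to O5, which carries the formal minus charge. The atoms C4, S3 and O5 thus form a chain with a carbon at one end and an oxygen at the other. In the alkyne, C7 and C9 are joined by a triple bond, and each of the two bears a trifluoromethyl group.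

Now compare the two sides of the drawing. C4-C7 forms and O5-C9 forms, so a ring closes through C4, S3, O5, C9 and C7, five atoms in all. In that ring C4-S3 drops to a single bond and C7-C9 becomes a double bond. The formal charges on S3 and O5 are gone from the drawing of the ring. C4 ends up with four different neighbours, namely S3, C7, the methyl group and the acetyl group, so it is a stereocentre in the drawing.

Some bookkeeping: energies are given in electronic energy at B3LYP-D3(BJ)/def2-SVP in the gas phase and a barrier is counted from the complex of the two partners, unless something else is named, and the bond orders are of Wiberg's kind, in the IAO basis.

Now walk the path, watching the pairs C4, C7 and O5, C9: at 2% of the stretch of the path in which the bonds change, the electronic energy at B3LYP-D3(BJ)/def2-SVP in the gas phase is 9.9 kcal/mol above the complex of the two partners, with C4-C7 at 2.80 Å (bond order 0.05), O5-C9 at 2.43 Å (0.08).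

Where does the transition state lie? 41% of the stretch of the path in which the bonds change lies before the transition state. At that saddle point the reacting atoms form a ring of five atoms, and the carbonyl group on C4 is s-cis, its oxygen on the same side of its bond to C4 as the double bond C4-S3.

How high does the transition state stand? The calculation gives a 16.8 kcal/mol barrier at B3LYP-D3(BJ)/def2-SVP in the gas phase, in electronic energy, above the complex of the two partners. Beside it stands a 23.1 kcal/mol barrier at ωB97M-V/def2-TZVP//B3LYP-D3(BJ)/def2-SVP in the gas phase, in electronic energy, above the complex of the two partners.

How far have the forming bonds come there? At the transition state the two forming bonds stand, on average, at 29% of their change in bond order; under 40% counts as early and over 60% as late, so it is early; the per cent of the stretch measures something else, the place on the way. The path has a single stage.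

Past the transition state, look again at C4-C7 and O5-C9: at 50% of the stretch of the path in which the bonds change, the electronic energy at B3LYP-D3(BJ)/def2-SVP in the gas phase is 15.4 kcal/mol above the complex of the two partners, with C4-C7 at 2.30 Å (bond order 0.37), O5-C9 at 1.85 Å (0.53).

The path goes on beyond the point at 50% of that stretch: the energy there is still 68.0 kcal/mol above the minimum at the product end of the path. For the whole step the calculation finds a -52.6 kcal/mol reaction energy at B3LYP-D3(BJ)/def2-SVP in the gas phase, in electronic energy, between the minima at the two ends of the path. A basis as small as def2-SVP describes oxidised sulfur poorly. With the geometries unchanged, a better level, ωB97M-V/def2-TZVP, gives this step a reaction energy of -46.8 kcal/mol.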